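`N#CC[N:3]=[N+:7]=[N-:8].C[C:6](C#N)=[CH2:1]`

Five atoms carry the whole change: C1, C6, N8, N7 and N3. At the saddle point these reacting atoms form a ring of five.

Where do they come from? The azide `N#CC[N:3]=[N+:7]=[N-:8]` brings N3, N7 and N8 in a row, with a cyanomethyl group on N3. The alkene `C[C:6](C#N)=[CH2:1]` brings the methylene end C1 and its neighbour C6, which bears a methyl group and a cyano group.

Which bonds must change to reach `C[C@:6]1(C#N)[N:8]=[N:7][N:3](CC#N)[CH2:1]1`? N3-C1 forms and N8-C6 forms, two new bonds between the two molecules. C1-C6 drops to a single bond, and N3-N7 drops to a single bond as well. The formal charges drawn on N7 and N8 of the azide are gone in the product.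

On which structures do the energies rest? The saddle point and the minima on both sides were optimised at B3LYP-D3(BJ)/def2-SVP, and every other level is a single point on those structures. For the energies that come now, the level is B3LYP-D3(BJ)/def2-SVP in the gas phase and the energies are given in electronic energy, unless something else is named; a barrier is counted from the separated molecules.

How high is the barrier at the level of the optimisation? The calculation finds a barrier in electronic energy above the separated molecules at B3LYP-D3(BJ)/def2-SVP in the gas phase that comes to 12.7 kcal/mol.

What do the three other levels give for this saddle point? Taken by name, there is a barrier in electronic energy above the separated molecules at M06-2X/def2-TZVP//B3LYP-D3(BJ)/def2-SVP in the gas phase that comes to 20.7 kcal/mol. Next stands a barrier in electronic energy above the separated molecules at ωB97M-V/def2-TZVP//B3LYP-D3(BJ)/def2-SVP in the gas phase that comes to 18.6 kcal/mol. The third single point yields a barrier in electronic energy above the separated molecules at ωB97X-D/6-311+G(d,p)//B3LYP-D3(BJ)/def2-SVP in the gas phase that comes to 18.0 kcal/mol.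

What does ring closure return? The optimised molecules show a -24.9 kcal/mol reaction energy in electronic energy between the separate, relaxed molecules of the two sides at B3LYP-D3(BJ)/def2-SVP in the gas phase. The single points have a -25.1 kcal/mol reaction energy in electronic energy between the separate, relaxed molecules of the two sides at M06-2X/def2-TZVP//B3LYP-D3(BJ)/def2-SVP in the gas phase, then a -28.6 kcal/mol reaction energy in electronic energy between the separate, relaxed molecules of the two sides at ωB97M-V/def2-TZVP//B3LYP-D3(BJ)/def2-SVP in the gas phase. The remaining value is a -28.8 kcal/mol reaction energy in electronic energy between the separate, relaxed molecules of the two sides at ωB97X-D/6-311+G(d,p)//B3LYP-D3(BJ)/def2-SVP in the gas phase.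

How large is each shift of the barrier? Set against B3LYP-D3(BJ)/def2-SVP, M06-2X/def2-TZVP//B3LYP-D3(BJ)/def2-SVP raises the barrier, counted from the separated molecules, by 7.9 kcal/mol, both in electronic energy in the gas phase. Set against B3LYP-D3(BJ)/def2-SVP, ωB97M-V/def2-TZVP//B3LYP-D3(BJ)/def2-SVP raises the barrier, counted from the separated molecules, by 5.9 kcal/mol, both in electronic energy in the gas phase. Set against B3LYP-D3(BJ)/def2-SVP, ωB97X-D/6-311+G(d,p)//B3LYP-D3(BJ)/def2-SVP raises the barrier, counted from the separated molecules, by 5.2 kcal/mol, both in electronic energy in the gas phase.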